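`[Pd+:3](<-[OH:4][B-:1]([OH:2])(O)[c:5]1ccc(F)cc1)([c:8]1c([NH:7]C(=O)c2c3ccc(C(F)(F)F)nc3c(OC)cc2)cc[n+]([O-])c1)<-[P:6](C)(C(C)(C)C)C(C)(C)C>>[Pd:3](<-[OH:4][B:1](O)[OH:2])(<-[P:6](C(C)(C)C)(C)C(C)(C)C)([c:5]1ccc(F)cc1)[c:8]1c[n+](ccc1[NH:7]C(=O)c1c2ccc(nc2c(OC)cc1)C(F)(F)F)[O-]`

I start at the fluorine and walk inward. It sits on a benzene ring, straight across from C5. C5 carries B1. B1 holds four groups: that ring, O2, a further hydroxyl group, and O4. I see a negative charge on B1. Each of the oxygens on B1 bears a hydrogen. O4 gives its electrons to Pd3, and with that step I reach the metal. Pd3 carries a positive charge. What else sits on it? I find C8, a carbon of a pyridine oxide ring. A single ring carbon stands between C8 and the ring nitrogen that holds the oxide oxygen. The ring carbon on the other side of C8 carries an amide nitrogen, and that nitrogen holds H7. The amide carbonyl leads on to a quinoline. That quinoline has a trifluoromethyl group beside its ring nitrogen and a methoxy group on its other ring. The last partner on Pd3 is P6. P6 belongs to di-tert-butylmethylphosphine. The coordinates and energies were taken from the neural network potential OrbMol v2. Which group moves? Pd3-C5 forms and C5-B1 breaks. The step is a transmetalation from boron to palladium. At the end of the arrow, Pd3 holds O4, P6, C5 and C8, and both drawn charges are gone. B1 keeps its three oxygens, and O4 stays on Pd3 as well.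

Where does C5 sit before the move? The drawing leaves it out, but C5 bridges B1 and Pd3 from the start. I follow that carbon first. Pd3-C5 goes from 2.33 Å through 2.15 Å at the top of the barrier to 2.04 Å. C5-B1 passes from 1.66 Å in the starting form to 2.00 Å at the top of the barrier. The angle Pd3-C5-B1 runs from 81° in the starting form to 74° at the top of the barrier. What becomes of the shape at boron? In the starting form the total of the angles between the oxygens at B1 is 329°, at the top of the barrier 343°, in the final form 360°. What stands where around the metal? At the top of the barrier C5 stands opposite P6, and O4 opposite C8. No further arrangement of the groups round palladium was computed. The angle P6-Pd3-C5 passes from 175° at the top of the barrier to 174° in the final form. Pd3-P6 moves from 2.29 Å in the starting form to 2.34 Å at the top of the barrier and to 2.41 Å in the final form. Pd3-C8 keeps the value 1.98 Å from start to end. Does H7 on the amide arm reach toward O2? At the top of the barrier H7···O2 measures 2.3 Å; it is 2.5 Å in the starting form and 3.0 Å in the final form. The potential was built to copy ωB97M-V with def2-TZVPD.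

Now I turn to the energies. Gas-phase electronic energy is meant, counted from the first minimum. I climb to a saddle point 9.7 kcal/mol above the start. The barrier comes from a single initial conformer. The step ends 2.7 kcal/mol below its start. From the final form I note 12.4 kcal/mol for the reverse step.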